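The bonds that have to be made and broken are named by the atom labels of the reaction as drawn: `CS/[CH:5]=[CH:7]/[C:1](C)=[CH2:8].N#C[C:3]#[CH:9]>>CS[C@@H:5]1[CH:7]=[C:1](C)[CH2:8][CH:9]=[C:3]1C#N`. As drawn, from left to right, this step is a Diels-Alder reaction with an alkyne as the dienophile. The diene, `[CH2:8]=[C:1](C)/[CH:7]=[CH:5]/SC`, is an open chain of four carbons, C5, C7, C1 and C8, with the double bonds C7-C5 and C8-C1 joined by the single bond C1-C7. Its end C5 carries a hydrogen and a methylthio group, and across the C7-C5 double bond the sulfur and C1 stand trans as drawn. C7 carries a hydrogen, C1 a methyl group, and C8 is a methylene end. The dienophile, `[CH:9]#[C:3]C#N`, is a terminal alkyne: C9 carries a hydrogen, C3 a cyano group, and a triple bond links the two carbons. Two bonds form, both between the molecules. C8-C9 joins the methylene end to the alkyne carbon that carries the hydrogen, and C5-C3 joins the carbon that carries sulfur to the alkyne carbon that carries the cyano group. C1-C7 rises to a double bond. C8-C1 and C7-C5 each drop to a single bond, and C9-C3, triple as drawn, drops to a double bond. Every atom of both molecules stays in the product. At the saddle point the reacting atoms form a ring of six atoms. The product is a six-membered carbocycle in which C5 is a stereocentre, drawn with one configuration and bearing its hydrogen and the methylthio group, and C3 bears the cyano group on a ring double bond. Electronic energies in the gas phase, barriers from the separated molecules; both levels on geometries from B3LYP-D3(BJ)/def2-SVP. -9.1 kcal/mol: by so much this step's barrier moves from B3LYP/def2-SVP, 16.3 kcal/mol, to B3LYP-D3(BJ)/def2-SVP, 7.2 kcal/mol. That move has a median of -8.5 kcal/mol in its class (78 steps computed alike) and runs from -9.8 kcal/mol to -7.3 kcal/mol in eight of ten: this step lies inside that span. Add the class's median to a barrier at B3LYP/def2-SVP: in eight of ten or more of these steps the sum lay within 1.3 kcal/mol of the barrier at B3LYP-D3(BJ)/def2-SVP; on a next step of the class allow for as much. For this step the sum is 7.8 kcal/mol and the barrier at B3LYP-D3(BJ)/def2-SVP 7.2 kcal/mol: 0.6 kcal/mol apart, within the allowance; taken as it is, the barrier at B3LYP/def2-SVP misses that at B3LYP-D3(BJ)/def2-SVP by 9.1 kcal/mol; this step is itself among the 78 steps counted. On the same geometries the more reliable ωB97M-V/def2-TZVP gives this step a barrier of 16.7 kcal/mol.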